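I start at the reactant end of the path, with every bond as drawn. The change to follow is `C[SiH2:8][CH2:9]/[CH:6]=[CH:5]/F>>C[SiH2:8][C@@H:5](F)[CH:6]=[CH2:9]`. I read the left side atom by atom. A methyl group sits on Si8, and Si8 also carries two hydrogens. Si8 is bonded to C9, a methylene carbon. C9 is bonded to C6. C6 is double-bonded to C5, and C5 carries the fluorine. So there is a chain of three carbons, with silicon on one end and fluorine on the other.

Now the right side. Left and right hold the same atoms. The methyl group and the two hydrogens are still on Si8. Si8 is bonded to C5, and the fluorine is still on C5. C5 has four different groups here: Si8, fluorine, hydrogen and C6. C6 is double-bonded to C9, which is a terminal methylene carbon. Every carbon keeps its hydrogens: two on C9, one on C6, one on C5. C6 stays in the middle, bonded to both C9 and C5.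

I commit to what the drawing shows. Si8-C5 forms. Si8-C9 breaks. C9-C6 rises to a double bond. C6-C5 drops to a single bond. C9 and C5 trade roles: on the left C9 carries silicon and C5 stands in the double bond, and on the right it is the other way round. As drawn, from left to right, this step is a 1,3-silyl shift of an allylsilane.

Two things are open to me: the place of the transition state on the path and its height. I want energies and bond orders next, and I fix their terms now. What follows is electronic energy at B3LYP-D3(BJ)/def2-SVP in the gas phase wherever nothing else is named, with each barrier counted from the minimum at the reactant end of the path. Charges are IAO charges and bond orders are Wiberg bond orders in the IAO basis.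

I look at Si8 and its two carbon partners, C5 and C9. The point at 25% of the stretch of the path in which the bonds change has an electronic energy at B3LYP-D3(BJ)/def2-SVP in the gas phase of 41.7 kcal/mol above the minimum at the reactant end of the path, with 2.56 Å for Si8-C5 (bond order 0.07), 2.06 Å for Si8-C9 (0.63).

Where does the transition state lie? 53% of the stretch of the path in which the bonds change lies before the transition state. How much of their change in bond order have Si8-C5 and Si8-C9 made there? The two forming and breaking bonds have made 53% of their change in bond order at the transition state, on average: by that measure (under 40% early, over 60% late) it is central; where it lies on the way, in per cent of the stretch, is another measure. Along the path the bonds change in one stage.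

How high is the transition state? The calculation finds a 54.3 kcal/mol barrier in electronic energy above the minimum at the reactant end of the path at B3LYP-D3(BJ)/def2-SVP in the gas phase. Beside it stands a 52.0 kcal/mol barrier in electronic energy above the minimum at the reactant end of the path at ωB97M-V/def2-TZVP//B3LYP-D3(BJ)/def2-SVP in the gas phase.

I go back to Si8, C5 and C9 once more. The point at 74% of the stretch of the path in which the bonds change has an electronic energy at B3LYP-D3(BJ)/def2-SVP in the gas phase of 45.9 kcal/mol above the minimum at the reactant end of the path, with 2.11 Å for Si8-C5 (bond order 0.58), 2.57 Å for Si8-C9 (0.09). The point at 74% of that stretch is not the path's end: its energy stands 40.1 kcal/mol above the minimum at the product end of the path. The step closes with a reaction energy in electronic energy between the minima at the two ends of the path at B3LYP-D3(BJ)/def2-SVP in the gas phase that comes to 5.8 kcal/mol.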